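Start with what is drawn. The reactant `[H]/[N:8]=[CH:1]/[C:6](C(=C)N)=[CH2:9]` is a branched chain. C6 sits in the middle of it and carries three things: the imine carbon C1, which is double-bonded to N8; a terminal methylene carbon C9, double-bonded to C6 and bearing H9; and a vinyl group that has an amino group on its inner carbon. N8 has one hydrogen of its own. The products are `[NH2+:8]=[CH-:1]` and `C=C(N)[C:6]#[CH:9]`. To get there, N8-H9 forms, C6-C1 breaks and C9-H9 breaks. The drawn double bond from C6 to C9 is a triple bond in the alkyne product, and the amino-vinyl group rides along untouched. The one-carbon fragment leaves with two hydrogens on N8 and one on C1.

From the structures alone, the forecaster reasoned that the hydrogen would have to cross a cramped loop made of H9, C9, C6, C1 and N8. It thought that such a loop would be short of the atoms a smooth cyclic shift needs, so the hydrogen should go over as a proton to the imine nitrogen. The forecaster argued that this transfer would come ahead of the carbon-carbon cleavage, since the nitrogen was thought to be the only good acceptor and since the negative character left on C9 should then push the C1 fragment out. It therefore pictured a single saddle point but expected two recognisable stages. The forecaster judged that two good bonds would be traded for poorer ones, so the saddle point should sit toward the products and the barrier should be very high.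

Now to the computed path, with two conventions stated up front. For the energies, what follows is electronic energy at B3LYP-D3(BJ)/def2-SVP in the gas phase wherever nothing else is named, with each barrier counted from the minimum at the reactant end of the path. For the bonding, charges are IAO charges and bond orders are Wiberg bond orders in the IAO basis.

Near the reactant end, the things to look at are the gap between H9 and N8 and the state of the bond from C6 to C1: 4% into the stretch of the path in which the bonds change, the electronic energy at B3LYP-D3(BJ)/def2-SVP in the gas phase stands at 20.0 kcal/mol above the minimum at the reactant end of the path; N8-H9 is 2.03 Å long (bond order 0.04), C6-C1 is 1.70 Å long (0.93), C9-H9 is 1.09 Å long (0.91).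

The next place worth a stop is the middle of the stretch, where all three changing bonds can be read side by side. There, 50% into that stretch the energy stands at 83.4 kcal/mol; N8-H9 is 1.27 Å long (bond order 0.47), C6-C1 is 2.16 Å long (0.49), C9-H9 is 1.47 Å long (0.42).

How do the two bonds to H9 relate to each other over the course of the transfer? In the calculation, along the path C9-H9 and N8-H9 change together. On the sequence of hydrogen transfer and carbon-carbon cleavage, the blind forecast that N8-H9 would change before C6-C1 along the path stays open: the calculation does not settle it. The forecast that the path would run in two stages does not hold: the path has a single stage.

Where does the top of the hill lie? The transition state lies at 62% of the stretch of the path in which the bonds change. As for its position, the blind forecast that the transition state would be late holds: judged by how far the bond changes have come, the transition state is late.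

That leaves the height. The path tops out with a barrier of 86.9 kcal/mol in electronic energy above the minimum at the reactant end of the path at B3LYP-D3(BJ)/def2-SVP in the gas phase. A single-point check on the same geometries returns a barrier of 87.8 kcal/mol in electronic energy above the minimum at the reactant end of the path at ωB97M-V/def2-TZVP//B3LYP-D3(BJ)/def2-SVP in the gas phase. Set against the path's own figure, the blind forecast of 62.0 kcal/mol for the barrier in electronic energy above the minimum at the reactant end of the path at B3LYP-D3(BJ)/def2-SVP in the gas phase lies 24.9 kcal/mol under the calculated value.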